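`C=CC[N+:4](=[CH2:1])[O-:8].C/[CH:5]=[CH:6]/C=O`

Two bonds have to be made, C1-C5 and O8-C6, and none has to be broken. The first partner, `C=CC[N+:4](=[CH2:1])[O-:8]`, carries a methylene carbon C1 doubly bonded to N4, which bears a formal positive charge, an allyl group and the negatively charged O8. The second partner, `C/[CH:5]=[CH:6]/C=O`, offers the double bond C5-C6, with a methyl group on C5 and an aldehyde group on C6. In the product, `C=CC[N:4]1[CH2:1][C@@H:5](C)[C@H:6](C=O)[O:8]1`, the atoms C1, N4, O8, C6 and C5 make up a saturated ring of five members. C1-N4 drops to a single bond, and C5-C6 drops to a single bond as well. The formal charges on N4 and O8 are gone, the methyl group stays on C5 and the aldehyde group stays on C6. At the transition state the reacting atoms form a ring of five atoms, and its shape is endo with the aldehyde partner s-cis.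

The drawn structures leave three things open. Where along the path does the transition state lie? How high is it? Do the two new bonds close together or one after the other?

Two conventions are needed for what comes next. For the bonds, by bond order is meant the Wiberg bond order in the IAO basis. For the energies, barriers are counted from the complex of the two partners; unless something else is named they are given in electronic energy, in the gas phase, at B3LYP-D3(BJ)/def2-SVP.

The path is followed from the reactant end. The things to look at on the way up are the two gaps that separate the partners, carbon to carbon on one side and oxygen to carbon on the other. In the calculation, at 26% of the stretch of the path in which the bonds change the electronic energy at B3LYP-D3(BJ)/def2-SVP in the gas phase is 9.7 kcal/mol above the complex of the two partners, with C1-C5 at 2.23 Å (bond order 0.28), O8-C6 at 2.42 Å (0.14).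

The next thing to look for is the top of the profile. According to the computed path, the transition state lies at 40% of the stretch of the path in which the bonds change. The climb to it comes out as a barrier of 11.5 kcal/mol in electronic energy above the complex of the two partners at B3LYP-D3(BJ)/def2-SVP in the gas phase. A single-point energy on the same geometries yields a barrier of 15.5 kcal/mol in electronic energy above the complex of the two partners at ωB97M-V/def2-TZVP//B3LYP-D3(BJ)/def2-SVP in the gas phase.

Beyond the top, what remains to be inspected is the ring near the product end, where both gaps can be set against ordinary single bonds. There, at 99% of the stretch of the path in which the bonds change the electronic energy at B3LYP-D3(BJ)/def2-SVP in the gas phase is 11.3 kcal/mol below the complex of the two partners, with C1-C5 at 1.56 Å (bond order 0.95), O8-C6 at 1.55 Å (0.85).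

The question of sequence is still open, and it concerns the whole stretch of the path. As for the two closing bonds, along the path O8-C6 lags behind C1-C5.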